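At the reactant end of the path stand two partners, acetic acid `CC(=O)O` and the allene `C=C=C(C)C`. With the reacting atoms labelled, the whole change is `C[C:7](=O)[OH:2].C=[C:1]=[C:5](C)C>>C=[C:1]([OH:2])[C:5](C)(C)[C:7](C)=O`.

What do the labels say? C7 is the carbonyl carbon of the acid, and it carries a methyl group and the hydroxyl oxygen O2. In the allene, C1 is the central carbon, double-bonded on one side to a methylene end and on the other to C5, which carries two methyl groups. In the drawn product, C5 holds C7 as part of an acetyl group, while C1 carries the hydroxyl group and keeps its methylene end. Two bonds must form, C7-C5 and O2-C1. One must break, C7-O2. C5-C1 drops to a single bond. The acid is thus split across the C5-C1 double bond, with the acetyl group going to C5 and the hydroxyl group to C1. At the transition state the reacting atoms C7, O2, C1 and C5 form a ring of four atoms.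

The drawing says which bonds change and stops there. How high is the barrier to this change? Where on the path does the transition state lie? Do the bonds change in one movement or one after the other? Each of these questions needs a number from the calculation, and each number needs its terms fixed. For the energies, unless something else is named, an energy here is an electronic energy at B3LYP-D3(BJ)/def2-SVP in the gas phase, and a barrier is counted from the complex of the two partners. For the bonds, by bond order is meant the Wiberg bond order in the IAO basis, by charge the IAO charge.

What is there to look at near the start of the stretch in which the bonds change? The three atom pairs are C7-C5, O2-C1 and C7-O2. 4% into the stretch of the path in which the bonds change, the electronic energy at B3LYP-D3(BJ)/def2-SVP in the gas phase stands at 33.5 kcal/mol above the complex of the two partners; C7-C5 is 2.37 Å long (bond order 0.06), O2-C1 is 2.21 Å long (0.04), C7-O2 is 1.39 Å long (0.98).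

Next comes the height of the climb, and a careful reader asks for it at two levels of theory. In the calculation the climb comes out as a barrier of 60.3 kcal/mol in electronic energy above the complex of the two partners at B3LYP-D3(BJ)/def2-SVP in the gas phase. Beside it stands a barrier of 62.4 kcal/mol in electronic energy above the complex of the two partners at ωB97M-V/def2-TZVP//B3LYP-D3(BJ)/def2-SVP in the gas phase.

Where does that summit stand on the path? The transition state lies at 33% of the stretch of the path in which the bonds change. And what do the same three atom pairs look like up there? 33% into the stretch of the path in which the bonds change, the electronic energy at B3LYP-D3(BJ)/def2-SVP in the gas phase stands at 60.3 kcal/mol above the complex of the two partners; C7-C5 is 2.06 Å long (bond order 0.39), O2-C1 is 1.86 Å long (0.41), C7-O2 is 1.60 Å long (0.65). How is that position to be read? Judged by how far the bond changes have come, the transition state is early.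

That leaves the question of sequence. Is there one stage here, or more than one? The path runs in one stage. C7 is the atom that gains C5 and gives up O2, so these two bonds are the pair to ask about: does one wait for the other? Along the path C7-C5 and C7-O2 change together. And where does each of the three changes reach its midpoint? C7-C5 is half changed at 39% of the stretch of the path in which the bonds change, O2-C1 is half changed at 39% of that stretch, and C7-O2 is half changed at 41% of that stretch.

One more point needs checking, at the close of the stretch. Where do the three atom pairs stand there? 100% into the stretch of the path in which the bonds change, the electronic energy at B3LYP-D3(BJ)/def2-SVP in the gas phase stands at 0.8 kcal/mol above the complex of the two partners; C7-C5 is 1.57 Å long (bond order 0.90), O2-C1 is 1.39 Å long (1.00), C7-O2 is 2.29 Å long (0.04). At 100% of that stretch the path is not yet at its end: the energy there lies 13.8 kcal/mol above the minimum at the product end of the path. The calculation gives a -13.0 kcal/mol reaction energy in electronic energy between the minima at the two ends of the path at B3LYP-D3(BJ)/def2-SVP in the gas phase.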